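The groups around the reacting atoms can be read straight off the drawing: `C[CH2:9][C@@H:4](CC(F)(F)F)[N+:6](C)(C)[O-:1]>>C/[CH:9]=[CH:4]/CC(F)(F)F.C[N:6](C)[OH:1]`. C4 carries a hydrogen, the nitrogen N6 and a methylene capped by a trifluoromethyl group; its neighbour C9 carries a methyl group, H9 and a second hydrogen. As drawn, from left to right, this step is a Cope elimination. The left side is a single molecule, an amine oxide: N6 holds two methyl groups besides C4 and bears a formal plus charge, and it is tied to O1, which bears a formal minus charge. The right side has two molecules. One is the alkene `C/[CH:9]=[CH:4]/CC(F)(F)F`, drawn trans, with the methyl group on C9 and the capped methylene on C4. The other is the hydroxylamine `C[N:6](C)[OH:1]`, a neutral molecule in which N6 with its two methyl groups is joined to the hydroxyl oxygen O1. H9 passes from C9 to O1: H9-C9 breaks and H9-O1 forms. C4-N6 breaks too, which parts the nitrogen from the carbon chain. C9-C4, a single bond on the left, rises to a double bond in the alkene.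

Electronic energies in the gas phase are used throughout; both levels are run on one set of geometries, from B3LYP-D3(BJ)/def2-SVP; a reaction energy is the difference between the separate, relaxed molecules of the two sides. This step's reaction energy is 3.2 kcal/mol at B3LYP-D3(BJ)/def2-SVP and -0.7 kcal/mol at B3LYP-D3(BJ)/def2-TZVP; the shift is -3.9 kcal/mol; the two levels give the reaction energy opposite signs. Within the class, over 81 counted steps, the same change of level shifts the reaction energy by -3.1 kcal/mol in the median, by -4.4 kcal/mol to -2.0 kcal/mol in eight of ten; this step, one of those counted, lies inside that span. With a further step of this class in hand, the reaction energy at B3LYP-D3(BJ)/def2-TZVP is estimated as the one at B3LYP-D3(BJ)/def2-SVP less 3.1 kcal/mol, with a margin of 1.3 kcal/mol, that span's farthest reach from its median; the margin tells how well the one level can stand in for the other in this class, not how accurate either is. For this step the rule yields 3.2 kcal/mol less 3.1 kcal/mol, that is 0.1 kcal/mol, against -0.7 kcal/mol at B3LYP-D3(BJ)/def2-TZVP, a gap of 0.8 kcal/mol, inside the margin; the rule aside, 3.9 kcal/mol separates the value at B3LYP-D3(BJ)/def2-SVP from the value at B3LYP-D3(BJ)/def2-TZVP. On the same geometries the more reliable ωB97M-V/def2-TZVP gives this step a reaction energy of +2.6 kcal/mol. In electronic energy the step is therefore uphill, not downhill.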